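`C1CCC([C:5]([CH2:2][O:3][CH:1]=[CH2:4])=[CH2:6])C1`

Notes to self on what "the barrier" means for this rearrangement. Bonds to begin with: C4-C6 forms and O3-C2 breaks, in the same step. Around them the drawn structures shuffle their double bonds. C1-O3 rises to a double bond and C2-C5 rises to a double bond. C4-C1 drops to a single bond and C5-C6 drops to a single bond. The starting material is `C1CCC([C:5]([CH2:2][O:3][CH:1]=[CH2:4])=[CH2:6])C1`, a vinyl ether whose oxygen O3 carries the methylene C2. C5 bears the cyclopentyl ring and the terminal methylene C6. The product is `C1CCC([C:5](=[CH2:2])[CH2:6][CH2:4][CH:1]=[O:3])C1`, with an aldehyde at C1 and the terminal methylene now at C2. The cyclopentyl ring keeps its five atoms and takes no part in the changes.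

At the transition state the reacting atoms form a ring of six atoms, and the calculation finds it as a chair.

Questions before any number. How high is the climb to that chair? And how does the number change with the kind of energy in which it is quoted? One saddle point, several correct answers, so I need the convention fixed: barriers are counted from the reactant at its lowest located minimum; unless something else is named they are given in electronic energy, in the gas phase, at ωB97M-V/def2-TZVP//B3LYP-D3(BJ)/def2-SVP.

In that convention the saddle point sits at a barrier of 34.1 kcal/mol in electronic energy above the reactant at its lowest located minimum at ωB97M-V/def2-TZVP//B3LYP-D3(BJ)/def2-SVP in the gas phase. That is the bare number, the one to start every comparison from.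

Next layer is zero-point energy. Zero-point energy is the vibrational energy that a molecule keeps even in its lowest vibrational state, because its atoms never stand completely still. For the correction itself, going from electronic energy to electronic energy with zero-point energy at B3LYP-D3(BJ)/def2-SVP in the gas phase lowers the barrier, counted from the reactant at its lowest located minimum, by 1.4 kcal/mol. With it the computed value becomes a barrier of 32.7 kcal/mol in electronic energy with zero-point energy above the reactant at its lowest located minimum at ωB97M-V/def2-TZVP//B3LYP-D3(BJ)/def2-SVP in the gas phase.

Then the thermal terms. For enthalpy, going from electronic energy to enthalpy at B3LYP-D3(BJ)/def2-SVP in the gas phase lowers the barrier, counted from the reactant at its lowest located minimum, by 1.9 kcal/mol. The result is a barrier of 32.2 kcal/mol in enthalpy above the reactant at its lowest located minimum at ωB97M-V/def2-TZVP//B3LYP-D3(BJ)/def2-SVP in the gas phase.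

The next layer comes in several variants, and I take them one at a time. With every mode harmonic, going from electronic energy to free energy (harmonic, 1 atm) at B3LYP-D3(BJ)/def2-SVP in the gas phase moves the barrier, counted from the reactant at its lowest located minimum, by 0.1 kcal/mol, which counts as about the same. The optimised structures then give a barrier of 33.9 kcal/mol in free energy (harmonic, 1 atm) above the reactant at its lowest located minimum at ωB97M-V/def2-TZVP//B3LYP-D3(BJ)/def2-SVP in the gas phase.

What does the other treatment of the low modes do? Here going from electronic energy to free energy (low modes after Grimme, 1 atm) at B3LYP-D3(BJ)/def2-SVP in the gas phase moves the barrier, counted from the reactant at its lowest located minimum, by 0.5 kcal/mol, which counts as about the same. The matching entry in my notes is a barrier of 33.5 kcal/mol in free energy (low modes after Grimme, 1 atm) above the reactant at its lowest located minimum at ωB97M-V/def2-TZVP//B3LYP-D3(BJ)/def2-SVP in the gas phase.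

What does the standard state do? One molecule goes in and one comes out. With the low modes treated after Grimme, the other standard state comes with a barrier of 33.5 kcal/mol in free energy (low modes after Grimme, 1 M) above the reactant at its lowest located minimum at ωB97M-V/def2-TZVP//B3LYP-D3(BJ)/def2-SVP in the gas phase. For the harmonic treatment, the value to quote is a barrier of 33.9 kcal/mol in free energy (harmonic, 1 M) above the reactant at its lowest located minimum at ωB97M-V/def2-TZVP//B3LYP-D3(BJ)/def2-SVP in the gas phase.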